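The question: for `c1c([N+]([O-])=O)ccc(c1)C(=O)N/N=C/c1cccc(C(C)(C)C)[c:6]1[O-:4].c1c(ccc(c1)[CH2:3][Br:1])F>>c1(C(C)(C)C)[c:6](c(ccc1)/C=N/NC(c1ccc(cc1)[N+]([O-])=O)=O)[O:4][CH2:3]c1ccc(cc1)F.[Br-:1]`, how high does the barrier lie, and how long are O4-C3 and C3-Br1 in the transition structure?

The forecaster pictured O4 attacking C3 from the side opposite the bromine, with bromide leaving in one concerted step. The forecaster reasoned that a bound pair of anion and benzyl bromide would have absorbed much of the attraction. The benzylic carbon and the bromide leaving group should lower the barrier. The forecaster judged the oxyanion a weak nucleophile because its charge would spread into the ring and the side chain. The tert-butyl group beside the oxygen should hinder the approach to C3. The forecaster expected a barrier above that of a simple phenoxide. The forecaster expected a step exothermic though not strongly so, and it reasoned that the transition state would be fairly central. The forecaster expected C3-Br1 to be clearly stretched there and O4-C3 to be well longer than in the product.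

Now the structures as drawn. O4 carries the formal negative charge and stands on ring carbon C6, between the ring carbon with the tert-butyl group and the ring carbon with the side chain. C3 is a methylene carbon that carries Br1 and the fluorinated ring. O4-C3 forms and C3-Br1 breaks, which leaves O4 bonded to both C6 and C3 in the ether product, beside bromide.

What happens here is an SN2 attack on an alkyl halide by an aryloxide. A neural network potential named OrbMol v2 yielded the coordinates and energies. The zero is the two partners' complex, with gas-phase electronic energy, save where noted.

For this step the computation returns a 14.8 kcal/mol barrier. The blind guess of 14.0 kcal/mol for the barrier proved 0.8 kcal/mol too low. The path started from one initial conformer.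

Next comes the electronic picture of the saddle point. Bond orders (Wiberg) and charges are from GFN2-xTB. The two bonds on the drawn list show an O4-C3 bond order of 0.26 at the saddle and a C3-Br1 bond order of 0.51. The bond between ring and oxygen has a C6-O4 bond order of 1.34. On the two partners, the substrate has given up charge at the transition state, and the fluorobenzyl bromide has taken up charge at the saddle point.

The lengths answer the second half of the question. For the forming bond, the optimised structures have O4-C3 of length 1.44 Å at the end of the path and O4-C3 at 2.13 Å in the transition structure. The forecast of 2.02 Å for O4-C3 proved 0.11 Å too short. For the breaking bond, the computed structures have C3-Br1 of length 1.98 Å at the path's start and C3-Br1 at 2.42 Å in the transition state. The forecast of 2.38 Å for C3-Br1 ended up 0.04 Å too short. The potential imitates ωB97M-V with def2-TZVPD.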